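Groups on the reacting atoms, straight off the drawing: `Fc1ccc([C:5]#[N+:2][O-:1])cc1.COC[C:6]#[CH:4]>>COC[c:6]1[c:5](-c2ccc(F)cc2)[n:2][o:1][cH:4]1`. The first molecule is an aryl nitrile oxide. Its three reacting atoms run O1, N2, C5, with a formal negative charge on O1, a formal positive charge on N2 and a triple bond between N2 and C5. C5 carries a para-fluorophenyl ring directly, and the fluorine stands opposite the point where that ring is attached. The second molecule is a small ether with a terminal alkyne, methyl propargyl ether. C4 and C6 are joined by a triple bond. C4 is the end carbon and bears one hydrogen. C6 bears a methoxymethyl group: a methylene group next to C6, then the ether oxygen, then a methyl group. The reaction joins the two ends of the three-atom chain to the two alkyne carbons: C5-C6 forms and O1-C4 forms, in the same step. C5-N2 drops from a triple to a double bond, and C6-C4 drops from a triple to a double bond. The product has one new ring of five atoms, and the two formal charges of the reactant are gone.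

47 reactions that we have computed ourselves make up a card (a summary in numbers, counted over reactions of one class) of this reaction's class: each is, as drawn, a 1,3-dipolar cycloaddition of a nitrile oxide to an alkyne; they all pair a nitrile oxide with a terminal alkyne; the card takes, of each reaction, the path that bonds the substituted carbon of the alkyne to the carbon end of the dipole. At ωB97M-V/def2-TZVP//B3LYP-D3(BJ)/def2-SVP in the gas phase, all energies are electronic; a barrier counts from the separated molecules. Eight of ten barriers of the card lie between 10.7 kcal/mol and 16.7 kcal/mol; the median is 14.2 kcal/mol. With each member left out in turn, the median of the others misses its barrier by 1.9 kcal/mol on the mean and comes within two kcal/mol for 66% of them. The card's estimate for this reaction, made without it, comes to 14.4 kcal/mol. For this reaction the calculation gives a barrier of 14.2 kcal/mol. This barrier lies inside the span in which eight of ten of the card's barriers lie. The estimate stands 0.2 kcal/mol too high, which is smaller than the 1.9 kcal/mol that the card errs by on the mean. At the saddle point, for C5-C6 eight of ten of the card's reactions have 2.20 Å to 2.29 Å, the card estimates 2.25 Å, and the calculation gives 2.26 Å; for O1-C4 eight of ten of the card's reactions have 2.26 Å to 2.39 Å, the card estimates 2.33 Å, and the calculation gives 2.24 Å.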